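Which bonds have to be made and broken, and between which labelled atoms, can be read straight from the drawn reaction: `C[C:5]1=[C:2](c2ccc(Cl)cc2)[O:8][C:9](=[O:6])[C:4]1=[O:7]>>C[C:5]([C:2](c1ccc(Cl)cc1)=[O:8])=[C:4]=[O:7].[C-:9]#[O+:6]`.

The step drawn here, read from left to right, is a loss of carbon monoxide from a furan-2,3-dione to an alpha-oxoketene.

The reactant is a five-membered ring of C5, C2, O8, C9 and C4. C5 and C2 are joined by a double bond, C4 carries O7 as a ketone carbonyl, and C9 carries O6 as the carbonyl of a cyclic ester whose ring oxygen is O8. C5 bears a methyl group and C2 bears a para-chlorophenyl group.

Two bonds break, O8-C9 and C9-C4, and both end at C9. No new bond joins two atoms that are apart in the reactant. C9 and O6 depart as one small molecule, carbon monoxide. C9-O6, a double bond in the reactant, is drawn as a triple bond in that product, with a formal negative charge on C9 and a formal positive charge on O6.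

The ring opens, and the remaining atoms make up an open chain. O8-C2 rises to a double bond, giving a ketone carbonyl on the carbon that bears the para-chlorophenyl group. C5-C2 drops to a single bond. C4-C5 rises to a double bond. In the product, C4 stands between two double bonds, one to C5 and one to O7, and this is the ketene end of the chain. C5 has three neighbours there: the methyl carbon, C2 and C4.

No structure was relaxed in a solvent model: each such model acts on the gas-phase geometries as they are; the level is B3LYP-D3(BJ)/def2-SVP throughout, and the kind of energy is electronic; as its zero a barrier has the reactant at its lowest located minimum.

For this step a barrier of 35.7 kcal/mol in the gas phase stands beside one of 38.8 kcal/mol in a conductor-like polarizable continuum model of acetonitrile: the change of medium shifts the barrier by +3.1 kcal/mol.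

With 368 steps of this class counted, the same change of medium shifts the barrier by +3.1 kcal/mol in the median, and by +1.8 kcal/mol to +3.7 kcal/mol in eight of ten; this step, itself counted, lies within that span.

With a further step of the class in view, the class's rule gives that step's barrier in the conductor-like model of acetonitrile as the one in the gas phase plus 3.1 kcal/mol, plus or minus 1.3 kcal/mol, the farthest that the span runs from its median; the margin takes up the spread of the shift: how near a continuum model comes to a real solvent is another matter.

For the step at hand, 35.7 kcal/mol plus 3.1 kcal/mol gives 38.8 kcal/mol, the very value computed in the conductor-like model of acetonitrile, to the tenth; without the 3.1 kcal/mol of the rule the gap is 3.1 kcal/mol.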